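How high is the barrier of this step, and does it have one value or several?

Begin with the groups on the reacting atoms in `c1ccc([C:4]#[N+:6][CH2-:8])cc1.C[C:5]#[C:2]c1ncco1>>C[C:5]1=[C:2](c2ncco2)[C:4](c2ccccc2)=[N:6][CH2:8]1`. In the first partner, C4 carries a phenyl ring and a triple bond to N6. N6 bears the positive charge and is tied to the methylene end C8, which bears the negative charge. In the alkyne, C2 carries the oxazole ring and C5 carries a methyl group. The two new bonds are C4-C2 and C8-C5. The product `CC1=C(c2ncco2)C(c2ccccc2)=NC1` holds a new ring of five atoms.

As drawn, from left to right, this step is a 1,3-dipolar cycloaddition of a nitrile ylide to an alkyne.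

The forecaster reasoned that the ylide partner was high in energy. It reasoned that the oxazolyl group would pull density from the alkyne and activate it. The forecaster expected a fast thermal step from the complex. On the energy of the whole step, it reasoned that two pi bonds would give way to two strong sigma bonds. The loss of the charge-separated dipole should add to that payoff. The step should then run downhill. The forecaster thought that the partly saturated ring would temper the payoff.

Now to the height itself. Barriers are counted from the complex of the two partners; unless something else is named they are given in electronic energy, in the gas phase, at ωB97M-V/def2-TZVP//B3LYP-D3(BJ)/def2-SVP. The calculation finds a 12.5 kcal/mol barrier in electronic energy above the complex of the two partners at ωB97M-V/def2-TZVP//B3LYP-D3(BJ)/def2-SVP in the gas phase. The blind forecast of 9.0 kcal/mol for the barrier in electronic energy above the complex of the two partners at ωB97M-V/def2-TZVP//B3LYP-D3(BJ)/def2-SVP in the gas phase lies 3.5 kcal/mol under the calculated value.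

That answers the first half of your question, and the second half begins here. Other levels give other numbers for this one saddle point: the barrier in electronic energy above the complex of the two partners in the gas phase, always with the saddle point and the minima on both sides as optimised at B3LYP-D3(BJ)/def2-SVP, comes to 11.4 kcal/mol at B3LYP-D3(BJ)/def2-SVP, 11.3 kcal/mol at B3LYP-D3(BJ)/def2-TZVP, 12.6 kcal/mol at M06-2X/def2-TZVP, 13.6 kcal/mol at ωB97X-D/6-311+G(d,p) and 12.5 kcal/mol at ωB97M-V/def2-TZVP.

Each of these can also be read as a shift against the level of the geometry. Set against B3LYP-D3(BJ)/def2-SVP, B3LYP-D3(BJ)/def2-TZVP//B3LYP-D3(BJ)/def2-SVP moves the barrier, counted from the complex of the two partners, by 0.1 kcal/mol, which counts as about the same, both in electronic energy in the gas phase. Next, set against B3LYP-D3(BJ)/def2-SVP, M06-2X/def2-TZVP//B3LYP-D3(BJ)/def2-SVP raises the barrier, counted from the complex of the two partners, by 1.2 kcal/mol, both in electronic energy in the gas phase. Likewise, set against B3LYP-D3(BJ)/def2-SVP, ωB97X-D/6-311+G(d,p)//B3LYP-D3(BJ)/def2-SVP raises the barrier, counted from the complex of the two partners, by 2.2 kcal/mol, both in electronic energy in the gas phase.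

Last comes the medium, with two continuum models for each of two solvents. One solvent comes up here: going from the gas phase to a conductor-like polarizable continuum model of acetonitrile at B3LYP-D3(BJ)/def2-SVP, in electronic energy, moves the barrier, counted from the complex of the two partners, by 0.6 kcal/mol, which counts as about the same, and going from the gas phase to the SMD (solvation model based on density) continuum model of acetonitrile at B3LYP-D3(BJ)/def2-SVP, in electronic energy, raises the barrier, counted from the complex of the two partners, by 1.2 kcal/mol. Then comes the other solvent: going from the gas phase to a conductor-like polarizable continuum model of toluene at B3LYP-D3(BJ)/def2-SVP, in electronic energy, moves the barrier, counted from the complex of the two partners, by 0.3 kcal/mol, which counts as about the same, and going from the gas phase to the SMD (solvation model based on density) continuum model of toluene at B3LYP-D3(BJ)/def2-SVP, in electronic energy, moves the barrier, counted from the complex of the two partners, by 0.6 kcal/mol, which counts as about the same.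

That leaves the place where the step leads. The step has a -90.7 kcal/mol reaction energy in electronic energy between the minima at the two ends of the path at ωB97M-V/def2-TZVP//B3LYP-D3(BJ)/def2-SVP in the gas phase. It also has a -84.4 kcal/mol reaction energy in electronic energy between the minima at the two ends of the path at B3LYP-D3(BJ)/def2-SVP in the gas phase. The blind forecast of -52.0 kcal/mol for the reaction energy in electronic energy between the minima at the two ends of the path at ωB97M-V/def2-TZVP//B3LYP-D3(BJ)/def2-SVP in the gas phase lies 38.7 kcal/mol over the calculated value.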